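In `COC(=O)O[C:8](/[CH:2]=[CH:5]\[CH:1]=[CH2:4])=[CH2:3]`, one substituent stands on the carbon framework that reacts: C8 carries a methyl carbonate group, attached through an oxygen atom. The carbonyl carbon and the methoxy end of that group lie outside the carbon chain, and none of the bonds that change touches them. Every other position along the chain carries hydrogen alone. C3, the neighbour of C8, is a bare methylene end. The other neighbour of C8 is C2, which bears one hydrogen, as does C5 next to it. C1 also bears one hydrogen, and beyond it C4 is a second bare methylene end. Read from end to end, the chain of six carbons runs C3, C8, C2, C5, C1, C4, with three double bonds alternating with two single bonds. The middle double bond, between C2 and C5, is drawn cis, with C8 and C1 on the same side of it.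

The whole change is drawn as `COC(=O)O[C:8](/[CH:2]=[CH:5]\[CH:1]=[CH2:4])=[CH2:3]>>COC(=O)O[C:8]1=[CH:2][CH:5]=[CH:1][CH2:4][CH2:3]1`. The two methylene ends join: C4-C3 forms, and this closes the ring. C4-C1 drops to a single bond, C5-C2 drops to a single bond, and C8-C3 drops to a single bond. C1-C5 rises to a double bond, and C2-C8 rises to a double bond.

The product is `COC(=O)O[C:8]1=[CH:2][CH:5]=[CH:1][CH2:4][CH2:3]1`, a cyclohexadiene with six carbon atoms in its ring. Around that ring the order is C8, C2, C5, C1, C4, C3. The methyl carbonate group stays on C8, attached through the same oxygen atom, and C8 is now a ring carbon of a double bond. C3 and C4 end up as the two adjacent methylene groups of the ring, with C3 next to C8 and C4 next to C1.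

As drawn, this reaction is a 6 pi electrocyclic ring closure; a card of that class is counted over 39 such reactions that we have computed ourselves, each with a path that joins its two ends; all of them start from a 2-substituted hexatriene. At ωB97M-V/def2-TZVP//B3LYP-D3(BJ)/def2-SVP in the gas phase, all energies are electronic; a barrier counts from the minimum at the reactant end of the path. The card's barriers have a median of 22.8 kcal/mol; eight of ten lie between 21.2 kcal/mol and 24.1 kcal/mol. With each member left out in turn, the median of the others misses its barrier by 1.0 kcal/mol on the mean and comes within two kcal/mol for 90% of them. The card's estimate for this reaction, made without it, comes to 22.9 kcal/mol. The barrier from the calculation itself is 22.1 kcal/mol. This barrier lies inside the span in which eight of ten of the card's barriers lie. At 0.8 kcal/mol too high, the estimate's miss is about as large as the card's mean error of 1.0 kcal/mol. At the saddle point, C4-C3 measures 2.27 Å to 2.29 Å in eight of ten of the card's reactions, 2.28 Å by the card's estimate and 2.30 Å in the calculation. By how far its bonds have changed, this is an early transition state.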